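`c1cc(/[CH:1]=[CH:9]/[CH2:8][B:5]2OCCO2)co1`

Which bonds have to be made and broken between B5, C8 and C1 in `c1cc(/[CH:1]=[CH:9]/[CH2:8][B:5]2OCCO2)co1>>c1cc([C@H:1]([CH:9]=[CH2:8])[B:5]2OCCO2)co1`? As drawn, from left to right, this step is a 1,3-borotropic shift of an allylboron compound.

B5-C1 forms and B5-C8 breaks. These are the only two bonds marked by a change of partner: boron ends up on the carbon at the far end of the three-carbon chain. The carbon-carbon bonds of that chain change as well. C8-C9 rises to a double bond, and C9-C1 drops to a single bond. No hydrogen changes its atom.

What is the reactant? It is one neutral molecule with an open chain of three carbons, C1, C9 and C8, running between two rings. C1 and C9 share the double bond, drawn trans, and each of them bears one hydrogen. C8 is a methylene carbon bonded to C9 and to B5.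

What sits at the two ends of the chain? C1 carries a furan ring, joined through a ring carbon one atom removed from the ring oxygen. B5 belongs to a saturated five-membered ring made of B5, two oxygens and two methylene carbons. B5 therefore has three bonds, two to oxygen and one to carbon, and carries no formal charge. No bond of either ring changes.

What is new in the product? C1 is now a stereocentre, drawn as one enantiomer, and bears hydrogen, the furan ring, B5 and C9. C9 and C8 make up a terminal vinyl group.

Geometries from B3LYP-D3(BJ)/def2-SVP; on them electronic energies in the gas phase, barriers from the reactant at its lowest located minimum. At B3LYP-D3(BJ)/def2-SVP this step's barrier is 43.1 kcal/mol, at ωB97M-V/def2-TZVP 41.5 kcal/mol: a move by -1.6 kcal/mol. That move has a median of -1.6 kcal/mol in its class (131 steps computed alike) and runs from -2.9 kcal/mol to -0.5 kcal/mol in eight of ten: this step lies inside that span. What to allow for on a next step of this class computed alike: 1.3 kcal/mol around the barrier at B3LYP-D3(BJ)/def2-SVP with the class's median added, as in eight of ten or more of these steps. For this step too the sum came within the allowance: 41.5 kcal/mol, 0.0 kcal/mol from its barrier at ωB97M-V/def2-TZVP; with nothing added the two barriers lie 1.6 kcal/mol apart; this step is itself among the 131 steps counted.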